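What stands at the reacting atoms of this step? The step as drawn is `[N-:5]=[N+:6]=[O:7].CC(=O)N(C)C[C:3]#[CH:9]>>CC(=O)N(C)C[c:3]1[o:7][n:6][n:5][cH:9]1`.

As drawn, from left to right, this step is a 1,3-dipolar cycloaddition of nitrous oxide to an alkyne.

What are the two molecules on the left? Nitrous oxide is a chain of three atoms with O7 at one end and N5 at the other; N5 carries the formal negative charge and the central N6 the formal positive charge. Its partner is a terminal alkyne with the triple bond C3-C9. C9 carries a hydrogen. C3 carries a methylene group, and that methylene leads to the nitrogen of a tertiary amide, which has a methyl group and an acetyl group.

Which atoms become bonded? Two bonds form. O7-C3 joins the oxygen end of nitrous oxide to the carbon with the methylene group, and N5-C9 joins the nitrogen end to the carbon with the hydrogen.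

What stands on the right? There is one molecule, and it has no formal charges. Its ring has five atoms: C3, O7, N6, N5 and C9.

What is gone from the left side? The drawing loses no link between two atoms. O7-N6 drops to a single bond, and C3-C9, a triple bond on the left, is a ring bond on the right.

Each reaction energy is the difference between the separate, relaxed molecules of the two sides: what the product side has, less what the reactant side has; the geometries, the harmonic frequencies and the energies all come from one level, B3LYP-D3(BJ)/def2-SVP in the gas phase; throughout this class two molecules become one; for the free energies every species is an ideal gas at 1 atm and 298.15 K; the entropy term is minus the temperature times the change of entropy, product side less reactant side, a plus sign for entropy lost.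

The correction of this step is +14.5 kcal/mol: its reaction energy is -47.7 kcal/mol in electronic energy and -33.2 kcal/mol in free energy.

One molecule is left where two moved and turned freely, their lost motion now vibration: the entropy term alone comes to +12.1 kcal/mol; what is left of the correction, +2.4 kcal/mol, is zero-point energy and thermal enthalpy.

Over all 30,148 computed steps in which two molecules become one, whatever their class, none larger than 28 non-hydrogen atoms, the median of the corrections is +18.1 kcal/mol and four in five fall between +16.0 kcal/mol and +19.8 kcal/mol; for a step whose class is not counted, that gives the rule by the count of molecules: electronic reaction energy plus 18.1 kcal/mol, margin 2.1 kcal/mol. That margin comes from the classes counted, most of them cycloadditions, and does not hold for every class: many steps that join two molecules add only about 15 kcal/mol.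

Within the class, over 119 counted steps, the correction has its median at +15.0 kcal/mol; +14.5 kcal/mol to +16.3 kcal/mol holds four of five; this step lies at the lower end of that range.

The class's own rule puts the reaction energy in free energy of a further step of the class at its electronic reaction energy plus 15.0 kcal/mol, margin 1.3 kcal/mol, which is that range's greatest distance from the median and holds at least four in five of the counted corrections; both margins are on the correction between the two kinds of energy, neither on the level's own error.

The rule by the count of molecules, worked on this step, gives -29.6 kcal/mol where the calculation has -33.2 kcal/mol: 3.6 kcal/mol apart, outside that rule's margin of 2.1 kcal/mol.

The class's rule on this step: -47.7 kcal/mol plus 15.0 kcal/mol gives -32.7 kcal/mol, which lies 0.5 kcal/mol from the computed -33.2 kcal/mol, inside the class's margin of 1.3 kcal/mol; on this step the class's rule is the closer of the two.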